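How high is the barrier on this road from ketone to alcohol? Here is the step, an isoflavanone beside an iridium hydride complex: `Fc1ccccc1[C@H]1COc2ccccc2[C:4]1=[O:5].[IrH+:7]<-1<-2<-3<-4<-5(<-[c]6([c]4([c-]1(C)[c]3(C)[c]62C)C)C)[O:3]CC[NH:1]5C>>Fc1ccccc1[C@H]1COc2ccccc2[C@H:4]1[OH:5].[Ir+:7]<-1<-2<-3<-45(<-[c]6([c-]4([c]1(C)[c]3([c]26C)C)C)C)[N:1](CC[O:3]5)C`

An arrow shows a ligand atom that lends electrons to the metal, and neighbouring carbons with arrows are held side-on as one unit. The origin of the structures and energies is OrbMol v2, a neural network potential. At the start Ir7 bears pentamethylcyclopentadienyl and an amino alkoxide. The chelate joins N1 and O3 through a two-carbon bridge; N1 also carries a methyl group and H1, and Ir7 carries H7. The whole is neutral, as the charges drawn on the metal and on its ring cancel. The two drawn molecules make up a single complex at the start and at the end. In the isoflavanone, the carbonyl carbon C4 sits in the oxygen-containing ring and is bonded to the fused benzene ring, while the neighbouring ring carbon bears the fluorophenyl group. In kind, the step is a transfer of two hydrogens, one from iridium and one from nitrogen, to a carbonyl group. In the drawing C4-H7 and O5-H1 form, and Ir7-H7 and N1-H1 break.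

The drawing leaves several things open. Do the hydride and the proton travel in step? How far has each one gone at the top? What happens to the carbonyl bond, and does the chelate stay on the metal?

Before the step Ir7-H7 is 1.60 Å, at the saddle point 1.96 Å, and before the step N1-H1 is 1.02 Å, at the saddle point 1.14 Å. The hydride still bridges metal and carbon at the transition state, nearer to carbon, while the proton is on the move. C4-H7 moves from 1.21 Å in the transition state to 1.10 Å after the step, and after the step O5-H1 comes to 0.98 Å. The saddle-point length of O5-H1 is left out, as the method fixes it less well. The angle N1-H1-O5 is 171° at the transition state. O5-C4 moves from 1.22 Å through 1.33 Å in the transition state to 1.41 Å. On the metal side, Ir7-N1 goes from 2.16 Å before the step to 2.10 Å at the saddle point and to 1.97 Å after the step, and Ir7-O3 measures 2.00 Å in the transition structure, against 2.06 Å before the step and 1.97 Å after the step.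

OrbMol v2 approximates ωB97M-V/def2-TZVPD, and a small network taught at this level on similar steps corrected its electronic energies. Zero-point energy is not part of the electronic energies, while a hydrogen moves in this step. Gas-phase electronic energy is meant, counted from the starting form. The step climbs a 16.0 kcal/mol barrier. The barrier counts from one arrangement and conformer of the partners, and a lower one may exist. The second minimum sits 3.8 kcal/mol above the first, and from there the complex faces a return barrier of 12.2 kcal/mol. Just this one step of the cycle was computed.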